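`C[c:7]1o[c:5](O)[cH:4][c:1]1C`

Let us put the bonds on the board before anything else. One bond is made: C5-C7 forms. Nothing is cut outright. The starting material is `C[c:7]1o[c:5](O)[cH:4][c:1]1C`, a five-membered ring with one oxygen, a hydroxyl group on C5, a methyl group on C7 and another methyl group on C1. In that ring C5 and C7 are both attached to the ring oxygen and have no bond to each other. Once C5-C7 closes, we have `C[C@@:7]12O[C@:5]1(O)[CH:4]=[C:1]2C`: the oxygen, C5 and C7 make a small ring, and C5, C4, C1 and C7 make a second ring that shares the new bond with it. The double bonds have to move as well. C5-C4 drops to a single bond, C7-C1 drops to a single bond, and C1-C4 rises to a double bond. At the saddle point the reacting atoms C5 and C7 form a ring of three atoms with the bridging oxygen.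

So we have one new bond and a reshuffled set of double bonds. How high is the climb to that saddle point? And how does the number move when we keep the structures and change only the level? Before we write any energy, we fix the convention: unless something else is named, an energy here is an electronic energy at B3LYP-D3(BJ)/def2-SVP in the gas phase, and a barrier is counted from the minimum at the reactant end of the path.

We begin with the geometry's own level, where the calculation gives a barrier in electronic energy above the minimum at the reactant end of the path at B3LYP-D3(BJ)/def2-SVP in the gas phase that comes to 91.3 kcal/mol. For the two ends of the path it gives a reaction energy in electronic energy between the minima at the two ends of the path at B3LYP-D3(BJ)/def2-SVP in the gas phase that comes to 68.1 kcal/mol.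

Now we go along the names, one after another, beginning with the closest relative. The calculation gives a barrier in electronic energy above the minimum at the reactant end of the path at B3LYP/def2-SVP//B3LYP-D3(BJ)/def2-SVP in the gas phase that comes to 91.3 kcal/mol. Set against our starting value, in electronic energy in the gas phase, the change from B3LYP-D3(BJ)/def2-SVP to B3LYP/def2-SVP//B3LYP-D3(BJ)/def2-SVP moves the barrier, counted from the minimum at the reactant end of the path, by 0.0 kcal/mol, which counts as about the same. Between the ends it finds a reaction energy in electronic energy between the minima at the two ends of the path at B3LYP/def2-SVP//B3LYP-D3(BJ)/def2-SVP in the gas phase that comes to 67.7 kcal/mol.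

Next on the board is a level that differs in both parts of its name. Here the calculation gives a barrier in electronic energy above the minimum at the reactant end of the path at M06-2X/def2-TZVP//B3LYP-D3(BJ)/def2-SVP in the gas phase that comes to 89.8 kcal/mol. Against the starting value, in electronic energy in the gas phase, the change from B3LYP-D3(BJ)/def2-SVP to M06-2X/def2-TZVP//B3LYP-D3(BJ)/def2-SVP lowers the barrier, counted from the minimum at the reactant end of the path, by 1.5 kcal/mol. For the ends of the path we write down a reaction energy in electronic energy between the minima at the two ends of the path at M06-2X/def2-TZVP//B3LYP-D3(BJ)/def2-SVP in the gas phase that comes to 64.1 kcal/mol.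

One name is left. What does it make of the same saddle point? The calculation gives a barrier in electronic energy above the minimum at the reactant end of the path at ωB97M-V/def2-TZVP//B3LYP-D3(BJ)/def2-SVP in the gas phase that comes to 88.9 kcal/mol. For the ends it gives a reaction energy in electronic energy between the minima at the two ends of the path at ωB97M-V/def2-TZVP//B3LYP-D3(BJ)/def2-SVP in the gas phase that comes to 62.4 kcal/mol. As for the shift, in electronic energy in the gas phase, the change from B3LYP-D3(BJ)/def2-SVP to ωB97M-V/def2-TZVP//B3LYP-D3(BJ)/def2-SVP lowers the barrier, counted from the minimum at the reactant end of the path, by 2.4 kcal/mol.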